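`C[C:5](=O)[O:2]/[C:6](C)=[C:7](/Br)[C:1](C(F)(F)F)=[O:3]`

O3-C5 and O2-C5 are the bonds to make and break in `C[C:5](=O)[O:2]/[C:6](C)=[C:7](/Br)[C:1](C(F)(F)F)=[O:3]>>C[C:5](=O)[O:3]/[C:1](C(F)(F)F)=[C:7](/Br)[C:6](C)=[O:2]`. The step drawn here, read from left to right, is a 1,5-shift of an acyl group between the two oxygens of an enol ester of a 1,3-dicarbonyl compound. Both structures are neutral and open-chain, with no ring drawn in either. In the reactant, the acetyl group is bonded to O2 through C5, and C5 also carries a methyl group and its own carbonyl oxygen, which has no label. O2 is bonded to C6, an enol carbon that bears a methyl group and is double-bonded to C7. C7 bears a bromine atom and is joined by a single bond to C1. C1 is a ketone carbon: it carries a trifluoromethyl group and is double-bonded to O3. The five atoms O2, C6, C7, C1 and O3 make an open chain, and C5 is the carbon that passes from one end of that chain to the other. At C5, O3-C5 forms and O2-C5 breaks; the methyl group and the carbonyl oxygen stay on C5 throughout. Along the chain, C1-C7 rises to a double bond and C6-O2 rises to a double bond, while O3-C1 drops to a single bond and C7-C6 drops to a single bond. The bromine atom stays on C7, the trifluoromethyl group on C1 and the methyl group on C6. New in the product are the acetyl group on O3, an enol carbon at C1 that bears the trifluoromethyl group, and a methyl ketone at C6. Geometries from B3LYP-D3(BJ)/def2-SVP; on them electronic energies in the gas phase, barriers from the reactant at its lowest located minimum. 17.6 kcal/mol at M06-2X/def2-TZVP, 14.9 kcal/mol at ωB97M-V/def2-TZVP: this step's barrier moves by -2.7 kcal/mol between the two. That move has a median of -2.2 kcal/mol in its class (208 steps computed alike) and runs from -2.6 kcal/mol to -1.7 kcal/mol in eight of ten: this step lies under the lower end of that span. A next step of this class computed alike: its barrier at M06-2X/def2-TZVP plus the class's median, give or take 0.5 kcal/mol, is what to expect at ωB97M-V/def2-TZVP: it held in eight of ten or more of these steps. For this step the sum is 15.4 kcal/mol and the barrier at ωB97M-V/def2-TZVP 14.9 kcal/mol: 0.5 kcal/mol apart, within the allowance; the allowance is the longer of the span's two sides, so a step beyond the span's nearer end can still lie within the allowance; without the median added the miss is 2.7 kcal/mol; this step is one of the 208 steps counted.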